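`COc1cccc([C-:6]([CH:8]=[CH2:9])[N+:2]#[C:3]C)c1`

Look at C6 in `COc1cccc([C-:6]([CH:8]=[CH2:9])[N+:2]#[C:3]C)c1>>COc1cccc([C:6]2=[CH:8][CH2:9][C:3](C)=[N:2]2)c1`: it carries a formal negative charge, a methoxyphenyl ring and a vinyl group made up of C8 and C9, and it is bonded to N2. N2 carries the formal positive charge and a triple bond to C3, and C3 bears a methyl group. The step drawn here, read from left to right, is a 1,5-electrocyclisation of a C-vinyl nitrile ylide. The product contains a five-membered ring of four carbons and one nitrogen. One new bond forms, C3-C9, joining the methyl-bearing carbon to the end of the vinyl group. C6-C8 rises to a double bond and C8-C9 drops to a single bond. C3-N2 is drawn triple on the left and double on the right.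

How close do C3 and C9 have to come before the path turns toward the ring? How much of the new bond exists at that point, and what has happened to the other bonds? Does charge move at the two joining atoms?

The saddle point, a structure with a single imaginary frequency of 402i cm-1, has C3-C9 measuring 2.42 Å at the transition state. For comparison, the ring has C3-C9 measuring 1.51 Å at the product end of the path. From here on, bond orders are Wiberg bond orders in the IAO basis and charges are IAO charges, at B3LYP-D3(BJ)/def2-SVP. The new link has a bond order of 0.31 for C3-C9 at the transition state, and C3-C9 has made 25% of its change in bond order. The transition state is early, and along the path the bonds change in one stage. Along the carbon chain, the saddle point has a bond order of 1.30 for C6-C8 at the transition state and a bond order of 1.60 for C8-C9. Around the nitrogen, it has a bond order of 1.95 for C3-N2 and a bond order of 1.31 for C6-N2.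

The two joining atoms start with 0.00 e on C3 at the reactant end of the path and -0.31 e on C9. They then carry 0.07 e on C3 at the transition state and -0.32 e on C9.

That leaves the energy: how high is the climb, and where does the step end? For the energies, the level is ωB97M-V/def2-TZVP//B3LYP-D3(BJ)/def2-SVP in the gas phase and the energies are given in electronic energy, unless something else is named; a barrier is counted from the reactant at its lowest located minimum. The climb comes out as a barrier of 9.0 kcal/mol in electronic energy above the reactant at its lowest located minimum at ωB97M-V/def2-TZVP//B3LYP-D3(BJ)/def2-SVP in the gas phase. The balance of the step is a -52.5 kcal/mol reaction energy in electronic energy between the separate, relaxed molecules of the two sides at ωB97M-V/def2-TZVP//B3LYP-D3(BJ)/def2-SVP in the gas phase.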